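`C[S@+:4]([CH2-:2])[CH2:7][CH:5](c1ccco1)c1ccco1`

A: The reacting atoms form a ring of five, H5, C2, S4, C7 and C5, in `C[S@+:4]([CH2-:2])[CH2:7][CH:5](c1ccco1)c1ccco1>>C[S:4][CH3:2].c1coc([C:5](c2ccco2)=[CH2:7])c1`.

B: Read the drawing for me. What sits where?

A: C2 carries the formal negative charge and S4 the formal positive one. C5 bears two furan rings and H5. H5-C2 forms, H5-C5 breaks, C7-S4 breaks, and C5-C7 rises to a double bond.

A: The step drawn here, read from left to right, is an alpha',beta elimination of a free sulfonium ylide over five centres, the ylide carbon taking the beta hydrogen, giving an alkene and a sulfide.

B: How high is the saddle point, then? And which number deserves the name barrier: which kind of energy, and counted from which zero?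

A: For the energies, the setting, unless another is named: electronic energy, ωB97M-V/def2-TZVP//B3LYP-D3(BJ)/def2-SVP, the gas phase; a barrier is measured from the reactant at its lowest located minimum. The step has a 9.6 kcal/mol barrier in electronic energy above the reactant at its lowest located minimum at ωB97M-V/def2-TZVP//B3LYP-D3(BJ)/def2-SVP in the gas phase.

B: What happens once the zero-point energy comes in?

A: The calculation places the step at a 7.5 kcal/mol barrier in electronic energy with zero-point energy above the reactant at its lowest located minimum at ωB97M-V/def2-TZVP//B3LYP-D3(BJ)/def2-SVP in the gas phase.

B: Enthalpy next?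

A: The step shows a 7.1 kcal/mol barrier in enthalpy above the reactant at its lowest located minimum at ωB97M-V/def2-TZVP//B3LYP-D3(BJ)/def2-SVP in the gas phase. Seen as a shift, going from electronic energy to enthalpy at B3LYP-D3(BJ)/def2-SVP in the gas phase lowers the barrier, counted from the reactant at its lowest located minimum, by 2.5 kcal/mol.

B: And free energy, with harmonic modes?

A: That treatment yields an 8.2 kcal/mol barrier in free energy (harmonic, 1 atm) above the reactant at its lowest located minimum at ωB97M-V/def2-TZVP//B3LYP-D3(BJ)/def2-SVP in the gas phase.

B: Now the low modes. Where does the treatment after Grimme put it?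

A: There the step stands at an 8.0 kcal/mol barrier in free energy (low modes after Grimme, 1 atm) above the reactant at its lowest located minimum at ωB97M-V/def2-TZVP//B3LYP-D3(BJ)/def2-SVP in the gas phase.

B: What remains is the standard state. What is that, exactly?

A: The standard state of a free energy says at which pressure or concentration each species is taken to stand. Switching it, the harmonic treatment yields an 8.2 kcal/mol barrier in free energy (harmonic, 1 M) above the reactant at its lowest located minimum at ωB97M-V/def2-TZVP//B3LYP-D3(BJ)/def2-SVP in the gas phase. With the low modes treated after Grimme, the step has an 8.0 kcal/mol barrier in free energy (low modes after Grimme, 1 M) above the reactant at its lowest located minimum at ωB97M-V/def2-TZVP//B3LYP-D3(BJ)/def2-SVP in the gas phase.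

B: One more choice concerns the start of the count. What comes out if it begins at the minimum at the reactant end of the path?

A: That count yields a 9.6 kcal/mol barrier in electronic energy above the minimum at the reactant end of the path at ωB97M-V/def2-TZVP//B3LYP-D3(BJ)/def2-SVP in the gas phase.

B: Where does the path end, with `CSC` and `C=C(c1ccco1)c1ccco1` formed?

A: The step has a -39.1 kcal/mol reaction energy in electronic energy between the minima at the two ends of the path at ωB97M-V/def2-TZVP//B3LYP-D3(BJ)/def2-SVP in the gas phase. The path also shows a -46.2 kcal/mol reaction energy in electronic energy between the minima at the two ends of the path at B3LYP-D3(BJ)/def2-SVP in the gas phase.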